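Take `C[CH:13]=[CH2:9].C=[CH:7][N:5](N)O>>C=[CH:7][CH:13](C)[CH2:9][N:5](N)O` as the first reaction and `C/[N:10]=[C:2](\C)[CH:11]=[CH2:1].[H][H]>>C[NH:10][C:2]1(C)[CH2:1][CH2:11]1` as the second reaction. In the first reaction four atoms carry labels. C13 is the inner alkene carbon of propene, the one that bears the methyl group, and C9 is the terminal methylene carbon joined to C13 by the double bond. C7 is the inner carbon of a vinyl group in the other reactant, and N5 is the nitrogen to which that vinyl group is attached; N5 also bears an amino group and a hydroxyl group. The outer carbon of the vinyl group, the methyl carbon, the amino nitrogen and the hydroxyl oxygen have no labels.

In the second reaction four atoms carry labels. N10 is the imine nitrogen, which bears a methyl group and is joined by a double bond to C2. C2 is the imine carbon, and it bears a methyl group and a vinyl group. The inner carbon of that vinyl group is C11 and its terminal methylene carbon is C1, so N10, C2, C11 and C1 make a chain of four atoms with a double bond at each end. Ha and Hb are the atoms of molecular hydrogen, the other reactant, bonded to each other and to nothing else.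

The changes in the first reaction can be read by comparing the two sides of the drawing. N5-C7 breaks, so the vinyl group leaves the nitrogen. C13-C7 forms, and the vinyl group now stands on C13. C9-N5 forms, and the nitrogen, with its amino and hydroxyl groups, now stands on C9. C13-C9 drops to a single bond. Read as a whole, the alkene has entered between C7 and N5. The reacting atoms form a ring of four atoms at the transition state. The product is an open chain in which C13 bears the methyl group, the vinyl group and the methylene carbon C9. The double bond of the vinyl group is present on both sides of the drawing, and every carbon keeps the hydrogens it started with.

The second reaction is drawn with three bonds that form and one that breaks. Hb-Ha breaks. N10-Hb forms, which places Hb on the nitrogen, and C11-Ha forms, which places Ha on C11. C2-C1 forms and closes a ring of three carbons: C2, C11 and C1. C2-N10 drops to a single bond, and C11-C1 drops to a single bond. The reacting atoms form a ring of six atoms at the transition state. The product is a cyclopropane in which C2 bears a methyl group and an amine nitrogen, and that nitrogen bears a methyl group and Hb. C11 and C1 are both methylene carbons of the ring.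

Side by side, the drawings share some features. In each, a carbon-carbon double bond ends as a single bond, a new carbon-carbon bond forms, and a new bond to nitrogen forms. They also part in several ways. The product of the first reaction is an open chain that keeps a carbon-carbon double bond, and the product of the second reaction has a three-membered ring and no double bond at all. A bond to nitrogen breaks in the first reaction, where the nitrogen also bears oxygen and a further nitrogen. Oxygen appears in the first reaction alone. Where the bonds to hydrogen lie in the two drawings is what brings this pair into the discussion: one or more of the bonds that form or break in the second reaction end at a hydrogen atom, in the first reaction none does; both start from two molecules and end as one; the two are paired because their electronic barriers lie within 5.0 kcal/mol, their heavy atoms within three, they share no molecule and are not of one class.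

The level is ωB97M-V/def2-TZVP on geometries from B3LYP-D3(BJ)/def2-SVP in the gas phase throughout; each barrier is counted from the separated molecules.

A frequency calculation at B3LYP-D3(BJ)/def2-SVP gives the zero-point and thermal terms; the temperature is 298.15 K.

The barrier of the first reaction, kind by kind, in kcal/mol: 60.5 (electronic energy), 61.1 (with zero-point energy), 60.2 (enthalpy), 73.9 (free energy, harmonic, 1 atm), 72.1 (free energy, low modes after Grimme, 1 M).

From electronic energy to free energy, the second reaction's barrier in kcal/mol reads 56.5 (electronic energy), 58.6 (zero-point energy added), 56.7 (enthalpy), 65.6 (free energy, harmonic, 1 atm), 63.7 (free energy, low modes after Grimme, 1 M).

At 298.15 K a move of the standard state from 1 atm to 1 M takes 1.9 kcal/mol (RT ln 24.46) off both free-energy barriers: two molecules become one saddle point in each reaction.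

Apart from the standard state, the last step moves the first reaction's barrier by about +0.2 and the second's by about 0.0 kcal/mol: the low modes' treatment after Grimme.

In electronic energy the first reaction's barrier is the higher by 4.0 kcal/mol, in free energy (low modes after Grimme, 1 M) by 8.4 kcal/mol: the gap has grown by 4.4 kcal/mol.

Step by step, the first reaction's barrier less the second's changes by -1.5 with zero-point energy, by +1.0 on the way to enthalpy, by +4.8 on the way to free energy and by +0.1 kcal/mol in the last step; a plus raises the first reaction's barrier against the second's.

The largest of the four parts is that of the step to free energy; among pairs of this kind (a hydrogen at the changing bonds in one reaction alone; both from two molecules to one) chosen as this one is, computed alike, in which one step leads at all, it is that step in 42 of every 100; the parts of the step to free energy and of zero-point energy have opposite signs.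

From enthalpy to free energy (harmonic, 1 atm) the first reaction's barrier shifts by +13.7 and the second reaction's by +8.9 kcal/mol; 4.8 kcal/mol lies between the two steps, and the higher one is the first reaction's.

Of the first reaction's step of +13.7 kcal/mol from enthalpy to free energy (harmonic, 1 atm), translation gives +10.7, rotation +5.7, the vibrations -2.7 kcal/mol.

The second reaction's step from enthalpy to free energy (harmonic, 1 atm), +8.9 kcal/mol, by its parts: +8.3 from translation, +0.9 from rotation, -0.3 kcal/mol from vibrations.

From the motion of whole molecules (translation and rotation) come 7.2 kcal/mol between the two steps, and 2.4 kcal/mol of that is taken back by the vibrations; in 82 of 100 pairs of this kind in which this step leads the larger of the two differences comes from the motion of whole molecules.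

In 67 of 100 pairs of this kind the zero-point step is the lower where a hydrogen is among the atoms whose bonds form or break; in this pair it is the other way round; here every pair of the kind is counted, whichever step leads, and only the two zero-point steps are compared.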